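Start with what sits on the reacting atoms in this reaction as drawn: `Clc1ccccc1[S@@:9](=[O:7])[S:3][CH:2]1CCCC1>>Clc1ccccc1[S:9][OH:7].C1CC[C:2](=[S:3])C1`.

As drawn, from left to right, this step is a syn elimination of a thiosulfinate over five centres, giving a thiocarbonyl compound and a sulfenic acid.

What do you find at S9? Three groups: the doubly bonded oxygen O7, a benzene ring with a chlorine ortho to the carbon that carries S9, and the second sulfur, S3. S9 is drawn with a defined configuration, which makes this sulfur a stereocentre in the reactant. Now walk along the chain. S3 has two neighbours, S9 and C2, and it is joined to each by a single bond. And C2? It is a carbon of a cyclopentane ring, with two ring methylene groups as neighbours, S3 as its substituent, and one hydrogen, H2.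

Which bonds change, then? H2-C2 breaks and H2-O7 forms, which gives S9 its hydroxyl group, and S9-O7 drops to a single bond. S3-S9 breaks, and the reactant comes apart into two molecules. C2-S3 rises to a double bond, the new thiocarbonyl group on the cyclopentane ring. Where do the reacting atoms stand at the saddle point? C2, S3, S9, O7 and H2 form a ring of five atoms there.

The geometries come from B3LYP-D3(BJ)/def2-SVP; the barriers, electronic energies in the gas phase, count from the reactant at its lowest located minimum. From B3LYP-D3(BJ)/def2-SVP to ωB97M-V/def2-TZVP this step's barrier goes from 15.6 kcal/mol to 27.9 kcal/mol: by +12.3 kcal/mol. The moves of 96 steps computed alike in its class have the median +10.6 kcal/mol; eight of ten of those steps lie between +9.5 kcal/mol and +11.8 kcal/mol: this step lies over the upper end of that span. The barrier at ωB97M-V/def2-TZVP of a next step computed alike is estimated by its barrier at B3LYP-D3(BJ)/def2-SVP with the class's median added, give or take 1.2 kcal/mol: it held in eight of ten or more of these steps. For this step the sum of 15.6 kcal/mol and the median is 26.2 kcal/mol; the barrier at ωB97M-V/def2-TZVP is 27.9 kcal/mol, 1.7 kcal/mol away, outside the allowance; without the median the distance is 12.3 kcal/mol. This step does not belong to the 96 steps counted.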